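`CC[CH-:4][N+:2](C)(C)[CH2:1][CH3:8]`

Reading the drawing: N2 is a quaternary nitrogen with a formal plus charge, carrying two methyl groups, an ethyl group through C1, and the carbon C4. Right next to it, C4 has the formal minus charge and bears one hydrogen and an ethyl group of its own. In the ethyl group on nitrogen, C1 is the methylene bonded to N2, and C8 is the terminal methyl carbon, which holds H8. The reaction as drawn: `CC[CH-:4][N+:2](C)(C)[CH2:1][CH3:8]>>CC[CH2:4][N:2](C)C.[CH2:1]=[CH2:8]`. The step drawn here, read from left to right, is an alpha',beta elimination of a free ammonium ylide over five centres, the ylide carbon taking the beta hydrogen, giving an alkene and a tertiary amine. The ylide carbon is C4 and the beta hydrogen is H8 on C8. H8-C4 forms, H8-C8 breaks and C1-N2 breaks; C8-C1 rises to a double bond. What is new on the right: `[CH2:1]=[CH2:8]` is ethene, made of C1 and C8, and `CC[CH2:4][N:2](C)C` is the neutral tertiary amine, in which C4 carries two hydrogens and N2 bears three carbons. In this class one molecule passes through the saddle point; level, geometries and harmonic frequencies: B3LYP-D3(BJ)/def2-SVP; an ideal gas, 298.15 K, 1 atm; barriers count from the reactant at its lowest located minimum. Zero-point energy, thermal enthalpy and entropy all change on the way up; the first two changes, and minus the temperature times the third, make the electronic barrier a free energy of activation. The correction of -1.3 kcal/mol carries this step's electronic barrier, 5.9 kcal/mol, to the barrier in free energy, 4.6 kcal/mol. 35 steps counted for the class: a median correction of -2.9 kcal/mol, four in five between -4.2 kcal/mol and -1.5 kcal/mol; this step's correction lies over that range. On a further step of the class take 2.9 kcal/mol off the electronic barrier and keep a margin of 1.4 kcal/mol: that held in at least four of five counted steps. The rule's answer for this step is 3.0 kcal/mol, the calculated barrier 4.6 kcal/mol; they part by 1.6 kcal/mol: outside the margin.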